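Notes for later, one substitution step, forecast against calculation. The forecaster could see the structures, the bonds that change, the level, the medium and what was asked, and it could see no number from the calculation.

The reaction as drawn: `C1(O[C@H](Cc2c[n:2]c3ccc([N+]([O-])=O)cc3n2)[C@@H](C(OC)OC)O1)(C)C.C[CH2:9][Br:7]>>[CH2:9]([n+:2]1c2c(cc([N+](=O)[O-])cc2)nc(C[C@@H]2[C@H](OC(O2)(C)C)C(OC)OC)c1)C.[Br-:7]`

In kind, the step is an SN2 attack on an alkyl halide by the ring nitrogen of a pyridine-type heteroarene.

Reading the drawing: N2-C9 forms, C9-Br7 breaks, and two neutral molecules give a cation and a bromide anion.

The forecaster pictured N2 attacking C9 from the back as bromide left. It reasoned that the transition state would carry charge separation held only by the attraction within the pair. The forecaster thought this would push the barrier up. The forecaster judged N2 a weak nucleophile. It expected the second ring nitrogen and the nitro group to drain the ring and make positive charge on N2 costly. The forecaster thought the methyl group on C9 would add some further cost. The forecaster expected the large substrate to pay a little back through dispersion and polarisation. The forecaster reasoned that the transition state would be late, since considerable charge transfer and carbon-bromine stretching would be needed before the new bond paid back. It expected a stretched C9-Br7 and a fairly short N2-C9 at the saddle. The forecaster concluded with one figure for the barrier and one length for each changing bond.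

A neural network potential named OrbMol v2 supplied the energies and coordinates. Barriers start from the isolated molecules, in gas-phase electronic energy, save where noted.

Geometry comes up for checking here, beginning with the bond that breaks. The bromoethane comes with C9-Br7 measuring 1.96 Å at the reactant end. Next comes C9-Br7 at 2.56 Å at the saddle point. The forecast of 2.50 Å for C9-Br7 is 0.06 Å shorter than the calculated value.

Now the new bond. The product cation has N2-C9 at 1.49 Å at the path's end. Against that stands N2-C9 at 1.90 Å in the transition structure. The guess of 2.00 Å for N2-C9 is 0.10 Å longer than the calculated value.

The three reacting atoms make an angle N2-C9-Br7 of 165° at the transition state.

How far have the two bonds changed at the saddle point? Bond orders (Wiberg) and charges are from GFN2-xTB. The computation returns a bond order of 0.47 for N2-C9 at the saddle, beside a bond order of 0.37 for C9-Br7. On the two partners, the substrate has given up charge at the saddle point, and the bromoethane has taken up charge at the saddle point.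

How high is the climb to that saddle point? The calculation arrives at a barrier that comes to 32.6 kcal/mol. The blind guess of 28.0 kcal/mol for the barrier lies 4.6 kcal/mol under the calculated value. The path began from a single initial conformer. The potential approximates ωB97M-V/def2-TZVPD.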